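The reactant `[CH2:3]=[CH:7]CN(C(=O)N[C@@H]1CCCN(C1=O)c1ccc(cc1)C1(CNS(C)(=O)=O)CCC1)c1ncc(n[c:1]1)Cl` bears its radical centre on C1, a carbon of the chloropyrazine ring. One neighbour of C1 is a ring nitrogen; the other is the ring carbon that carries a urea nitrogen. That urea nitrogen bears an allyl group, whose inner alkene carbon is C7 and whose terminal methylene is C3. In the product `C(C1(CCC1)c1ccc(N2CCC[C@H](C2=O)NC(N2c3[c:1](nc(Cl)cn3)[C@H:7](C2)[CH2:3])=O)cc1)NS(=O)(=O)C`, C1 and C7 are bonded and the radical centre stands on C3. This is a five-membered ring closure by an aryl radical on an allyl group. One bond forms, C7-C1, and C3-C7 drops to a single bond.

From these structures the forecaster reasoned that the new carbon-carbon sigma bond would be much stronger than the pi bond lost. It expected a primary alkyl radical to be far more stable than the aryl-type radical, and it expected a strongly exothermic step. An early transition state should then appear, with a long forming bond and little distortion of the alkene. The forecaster reasoned that the ring nitrogens and the chlorine would make the radical electrophilic, and that such a radical should add readily to an unactivated terminal alkene. A short tether and an imperfect attack angle should raise the barrier somewhat, and the rotation that places the alkene over the radical site should add to it.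

How long are the two bonds at the saddle point? The alkene bond enters with C3-C7 at 1.32 Å at the reactant end. The optimised transition state has C3-C7 measuring 1.35 Å at the saddle and a C7-C1 distance of 2.22 Å at the saddle point. Concerning the forming bond, the guess of 2.27 Å for C7-C1 is 0.05 Å longer than the calculated value. Both bonds appear again with C7-C1 at 1.52 Å at the path's end and a C3-C7 distance of 1.49 Å at the end of the path.

How high is the climb? Values are gas-phase free energy (low modes after Grimme, 298 K, 1 atm), counted from the path's first minimum. OrbMol v2 (a neural network potential) provided geometries and energies. The calculation shows a 6.8 kcal/mol barrier. The blind forecast of 7.0 kcal/mol for the barrier lies 0.2 kcal/mol over the calculated value. The reaction as a whole carries a reaction energy of -28.7 kcal/mol, from start to end of the path. A single initial conformer stands behind the barrier. The potential was built to copy ωB97M-V in def2-TZVPD.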